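The bonds that have to be made and broken are named by atom labels in the reaction `C[C@@H:3]([OH:4])[CH2:6][CH2:1]C=O>>C[CH:3]=[O:4].O=C[CH:1]=[CH2:6].[H][H]`. In this step, as in every member of its class, a hydrogen-hydrogen bond forms, a carbon-carbon bond breaks, a carbon-hydrogen bond breaks, a hydrogen-oxygen bond breaks, a carbon-carbon single bond becomes a double bond and a carbon-oxygen single bond becomes a double bond; the members are steps that start from one molecule, all from two public data sets and recomputed here. In the steps of one class the same bonds change and the same ones share an atom; the members have at most 8 non-hydrogen atoms. The reactant is one open-chain molecule of five carbons, an aldehyde with a hydroxyl group on its chain. Along the chain run a methyl group, C3, C6, C1 and the formyl carbon. C3 is a stereocentre and bears the methyl group, one hydrogen and O4, and O4 carries H4. C6 is a methylene group joined to C3 and C1. C1 is a methylene group too: it bears H1, a further hydrogen and the formyl group. Three bonds break and one forms: O4-H4, C1-H1 and C3-C6 break, and H4-H1 forms. Two further bonds change order: C3-O4 rises to a double bond and C6-C1 rises to a double bond. At the saddle point the reacting atoms H4, H1, C1, C6, C3 and O4 form a ring of six atoms. Three molecules result. Acetaldehyde has the new carbon-oxygen double bond, and its C3 bears the methyl group and one hydrogen. Acrolein has the new carbon-carbon double bond, with C6 as a methylene end and C1 bearing one hydrogen and the formyl group. Dihydrogen consists of H4 and H1. The two barriers told here count from the minimum at the reactant end of the path; in this class one molecule passes through the saddle point; all at B3LYP-D3(BJ)/def2-SVP in the gas phase, the geometries and harmonic frequencies too. To the electronic barrier is added the change in zero-point energy, the energy that a molecule's vibrations keep even at absolute zero. The electronic barrier of this step, 81.3 kcal/mol, becomes 74.4 kcal/mol with zero-point energy: the correction amounts to -6.9 kcal/mol. Among 41 steps of this class the correction runs from -8.4 kcal/mol to -6.2 kcal/mol in four cases of five, with -7.3 kcal/mol as its median; the step told here lies inside that range. A margin of 1.1 kcal/mol around the electronic barrier less 7.3 kcal/mol took in at least four in five of these steps: keep it for a further step. What the median correction gives here, 74.0 kcal/mol, misses the computed 74.4 kcal/mol by 0.4 kcal/mol: inside the margin. This step's electronic barrier is better taken from ωB97M-V/def2-TZVP, which on the same geometries gives 91.5 kcal/mol.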